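Notes to self on one cycloaddition, `FC(F)(F)[C:4]#[N+:5][O-:9].CS[CH:3]=[CH2:6]>>CS[C@@H:3]1[O:9][N:5]=[C:4](C(F)(F)F)[CH2:6]1`. Start with what sits where. In `FC(F)(F)[C:4]#[N+:5][O-:9]` the trifluoromethyl group hangs on C4, N5 carries the formal positive charge and O9 the negative one. In `CS[CH:3]=[CH2:6]` the methylthio group sits on C3, and C6 is the unsubstituted methylene end. Two bonds form: C4-C6 forms and O9-C3 forms. The product `CS[C@H]1CC(C(F)(F)F)=NO1` is a five-membered ring with the methylthio group on the carbon next to oxygen. The reacting atoms at the transition state make a ring of five atoms.

What would one say without a computer? The forecaster reasoned that the sulfur lone pair would push electron density toward the terminal alkene carbon. It reasoned that the trifluoromethyl group would pull density out of the dipole and improve the pairing with the alkene, so the barrier should come down somewhat. The forecaster thought that bending the linear nitrile oxide would still cost energy. For the reaction energy, the forecaster argued that trading pi bonds for two new sigma bonds should release plenty of energy, and that the trifluoromethyl group should change this hardly at all.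

Now the numbers, and the convention comes ahead of them: barriers are counted from the separated molecules; unless something else is named they are given in electronic energy, in the gas phase, at ωB97M-V/def2-TZVP//B3LYP-D3(BJ)/def2-SVP. In the calculation this saddle point has a barrier in electronic energy above the separated molecules at ωB97M-V/def2-TZVP//B3LYP-D3(BJ)/def2-SVP in the gas phase that comes to 8.0 kcal/mol. On the height of the barrier, the blind forecast of 9.0 kcal/mol for the barrier in electronic energy above the separated molecules at ωB97M-V/def2-TZVP//B3LYP-D3(BJ)/def2-SVP in the gas phase came out 1.0 kcal/mol too high, which counts as a hit. The ring closure comes with a reaction energy in electronic energy between the separate, relaxed molecules of the two sides at ωB97M-V/def2-TZVP//B3LYP-D3(BJ)/def2-SVP in the gas phase that comes to -57.8 kcal/mol. The blind forecast of -45.0 kcal/mol for the reaction energy in electronic energy between the separate, relaxed molecules of the two sides at ωB97M-V/def2-TZVP//B3LYP-D3(BJ)/def2-SVP in the gas phase came out 12.8 kcal/mol too high.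

Same saddle point, other starting point. The two partners form a complex on the way in, and counting from there yields a barrier in electronic energy above the complex of the two partners at ωB97M-V/def2-TZVP//B3LYP-D3(BJ)/def2-SVP in the gas phase that comes to 13.2 kcal/mol. At the geometry's own level, counted from the complex of the two partners the barrier in electronic energy at B3LYP-D3(BJ)/def2-SVP in the gas phase is 7.5 kcal/mol higher than counted from the separated molecules. One caution: in a basis of this size each partner borrows the other's basis functions once the two are close, which lowers the complex and the transition state by a few kcal/mol against the separated molecules (basis-set superposition).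

Same geometries, other levels: on the geometries optimised at B3LYP-D3(BJ)/def2-SVP, the saddle point's and those of the minima on both sides, the barrier in electronic energy above the separated molecules in the gas phase comes to 2.2 kcal/mol at B3LYP-D3(BJ)/def2-SVP, 4.8 kcal/mol at PBE0-D3(BJ)/def2-TZVP, 7.0 kcal/mol at ωB97X-D/6-311+G(d,p), 9.2 kcal/mol at ωB97X-D/def2-TZVP and 8.0 kcal/mol at ωB97M-V/def2-TZVP. The shifts are worth keeping separately. To begin, set against B3LYP-D3(BJ)/def2-SVP, PBE0-D3(BJ)/def2-TZVP//B3LYP-D3(BJ)/def2-SVP raises the barrier, counted from the separated molecules, by 2.6 kcal/mol, both in electronic energy in the gas phase. Next, set against B3LYP-D3(BJ)/def2-SVP, ωB97X-D/6-311+G(d,p)//B3LYP-D3(BJ)/def2-SVP raises the barrier, counted from the separated molecules, by 4.9 kcal/mol, both in electronic energy in the gas phase. Finally, set against B3LYP-D3(BJ)/def2-SVP, ωB97X-D/def2-TZVP//B3LYP-D3(BJ)/def2-SVP raises the barrier, counted from the separated molecules, by 7.0 kcal/mol, both in electronic energy in the gas phase.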